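Start with the groups that sit on the reacting atoms of `O=[C:8]1[CH:3]=CC[NH:9]1>>O=[C:8]=[N:9]CC=[CH2:3]`. Steps of two public data sets, computed anew, with the same pattern of forming, breaking and order-changing bonds between the same elements make up its class.

What do you see on the left? You see one neutral molecule, a cyclic amide, whose five-membered ring runs through C8, C3, a second alkene carbon, a methylene carbon and N9. C8 is the carbonyl carbon: it bears an oxygen outside the ring by a double bond, and it has single bonds to N9 and C3. N9 is the amide nitrogen: it bears H9, and its remaining single bond goes to the methylene carbon. C3 is an alkene carbon right next to the carbonyl group: it bears one hydrogen of its own and is double-bonded to the second alkene carbon. No formal charge is drawn on any atom, on either side of the arrow.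

Now, which bonds have to change? Read the two sides label by label, and take the hydrogen to begin with. Where is H9 on the right? It stands on C3, so N9-H9 breaks and C3-H9 forms. What has become of the ring bond between the carbonyl carbon and the alkene carbon? It is gone, so C8-C3 breaks and the ring opens. C8-N9 rises to a double bond. At the saddle point, the reacting atoms C3, H9, N9 and C8 form a ring of four atoms.

What is new in the product, allyl isocyanate? It is an open chain, with an isocyanate group at N9 and C8, and C3 is now a methylene end bearing the former H9.

Geometries from B3LYP-D3(BJ)/def2-SVP; on them electronic energies in the gas phase, barriers from the minimum at the reactant end of the path.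

92.3 kcal/mol at B3LYP/def2-SVP, 92.3 kcal/mol at B3LYP-D3(BJ)/def2-SVP: this step's barrier moves by 0.0 kcal/mol between the two.

Of its class 175 steps are computed alike: for them that move has a median of 0.0 kcal/mol, and eight of ten lie between -0.5 kcal/mol and +0.6 kcal/mol: this step lies inside that span.

A small median move, 0.0 kcal/mol: what counts on a next step of this class computed alike is the allowance, 0.6 kcal/mol around the barrier at B3LYP/def2-SVP with the median added: it held in eight of ten or more of these steps.

For this step too the sum came within the allowance: 92.3 kcal/mol, 0.0 kcal/mol from its barrier at B3LYP-D3(BJ)/def2-SVP; with nothing added the two barriers lie 0.0 kcal/mol apart; this step is one of the 175 steps counted.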